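Notes on the sultine step. The forecaster could see the structures, the bonds that change, the level and the medium, and it could see no number from the calculation.

The reaction as drawn: `O=[S@@:7]1[CH2:6][CH:5]=[CH:9][C@@H:2](c2cccc(Cl)c2)[O:1]1>>O=[S:7]=[O:1].Clc1cccc(/[CH:2]=[CH:9]\[CH:5]=[CH2:6])c1`.

The step drawn here, read from left to right, is a retro-hetero-Diels-Alder loss of sulfur dioxide from a sultine to a diene.

Read the left side before anything else. The ring has six atoms: O1, S7, C6, C5, C9 and C2, in that order around it. S7 also carries an oxygen outside the ring, drawn double. C2 carries the chlorophenyl group, and C6 is a bare methylene. The ring double bond sits between C5 and C9. On the right, sulfur dioxide has gone off with O1, and the carbon chain runs C2, C9, C5, C6 as a diene. So C6-S7 and C2-O1 break, the two bonds that tie the sulfur unit to the chain. C5-C9 drops to a single bond, while C9-C2 and C6-C5 each rise to a double bond. O1-S7 rises to a double bond as well.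

The forecaster reasoned that C2 would become a stabilised, partly cationic or radical-like benzylic centre as C2-O1 loosened. It expected conjugation with the arene and with the incoming C9-C2 double bond to help there. The forecaster reasoned that C6-S7 would begin as the longer bond and would stay the longer distance at the transition state. It expected that bond to stretch less in relative terms, since C6 would be only an unsubstituted methylene. The forecaster judged the opening to be accessible with heat but not easy, and it assumed an endothermic reaction. The forecaster concluded that the transition state should be central, with both bonds partly broken. The forecaster inferred from all this a height for the barrier and a distance for each of the two breaking bonds.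

Now the calculation. What follows is electronic energy at ωB97M-V/def2-TZVP on geometries from B3LYP-D3(BJ)/def2-SVP in the gas phase wherever nothing else is named, with each barrier counted from the reactant at its lowest located minimum. This step's numbers are for its endo transition state.

Keeping the structures of the saddle point and of the minima on both sides as B3LYP-D3(BJ)/def2-SVP gave them, the barrier in electronic energy above the reactant at its lowest located minimum in the gas phase is 20.4 kcal/mol at B3LYP-D3(BJ)/def2-SVP, 15.6 kcal/mol at B3LYP-D3(BJ)/def2-TZVP, 28.1 kcal/mol at M06-2X/6-311+G(d,p), 26.2 kcal/mol at M06-2X/def2-TZVP and 26.2 kcal/mol at ωB97M-V/def2-TZVP.

The blind forecast of 27.0 kcal/mol for the barrier in electronic energy above the reactant at its lowest located minimum at ωB97M-V/def2-TZVP//B3LYP-D3(BJ)/def2-SVP in the gas phase came out 0.8 kcal/mol too high, which counts as a hit.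

Across the whole step the calculation has a reaction energy in electronic energy between the separate, relaxed molecules of the two sides at ωB97M-V/def2-TZVP//B3LYP-D3(BJ)/def2-SVP in the gas phase that comes to 8.6 kcal/mol.

Next, the surrounding medium. Going from the gas phase to the SMD (solvation model based on density) continuum model of acetonitrile at B3LYP-D3(BJ)/def2-SVP, in electronic energy, moves the barrier, counted from the reactant at its lowest located minimum, by 0.6 kcal/mol, which counts as about the same. Going from the gas phase to the SMD (solvation model based on density) continuum model of toluene at B3LYP-D3(BJ)/def2-SVP, in electronic energy, moves the barrier, counted from the reactant at its lowest located minimum, by 0.3 kcal/mol, which counts as about the same.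

Then the geometry of the two breaking bonds. On the sulfur side of the ring the path runs from C6-S7 measuring 1.85 Å at the reactant end of the path to C6-S7 measuring 2.23 Å at the transition state.

The forecast of 2.45 Å for C6-S7 came out 0.22 Å too long.

The carbon-oxygen bond goes from C2-O1 measuring 1.44 Å at the reactant end of the path to C2-O1 measuring 2.01 Å at the transition state.

The forecast of 2.05 Å for C2-O1 came out 0.04 Å too long, which counts as a hit.

Lengths alone leave the electrons out, so bond orders come next. By bond order is meant the Wiberg bond order in the IAO basis, by charge the IAO charge, at B3LYP-D3(BJ)/def2-SVP. The two breaking bonds show a bond order of 0.43 for C6-S7 at the transition state and a bond order of 0.36 for C2-O1. The carbon chain carries a bond order of 1.34 for C6-C5, a bond order of 1.35 for C9-C2 and a bond order of 1.49 for C5-C9. The link inside the departing sulfur unit has a bond order of 1.09 for O1-S7.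

Charges on that unit are worth a line for later. The ring oxygen carries -0.57 e on O1 at the reactant end of the path and then -0.71 e on O1 at the transition state. The sulfur carries 1.25 e on S7 at the reactant end of the path and then 1.28 e on S7 at the transition state.

How far have the bonds come at the saddle point? C6-S7 stands at 51% of its change in bond order, and C2-O1 stands at 62% of its change in bond order. On average the two breaking bonds stand at 56% of their change in bond order, with a synchronicity of 0.90 at the transition state. Along the path the bonds change in one stage.

The blind forecast that the transition state would be central holds: the saddle point is central.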